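`N(c1nc2ccccc2c(n1)NCCCN1CCC[C@@H:4]([O:2][C:1](=[O:7])C)[CH2:3]1)c1c2nsnc2ccc1`

The reactant is built on a saturated six-membered ring with one nitrogen atom, and a side chain sits on that nitrogen. An acetate group is bonded through O2 to the ring carbon C4, and its carbonyl carbon C1 bears the carbonyl oxygen O7. The neighbouring ring carbon C3 carries H3 and is bonded to the ring nitrogen. The step as drawn is `N(c1nc2ccccc2c(n1)NCCCN1CCC[C@@H:4]([O:2][C:1](=[O:7])C)[CH2:3]1)c1c2nsnc2ccc1>>[C:1](=[O:2])(C)[OH:7].n1c2c(c(nc1Nc1c3nsnc3ccc1)NCCCN1CCC[CH:4]=[CH:3]1)cccc2`. This is a loss of acetic acid from an acetate. Two bonds must break, O2-C4 and C3-H3, and one must form, O7-H3. In the products C4-C3 becomes a double bond, C1-O2 becomes a double bond and C1-O7 turns into a single bond.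

The forecaster reasoned that O7 would reach across a cyclic array and take H3 from C3. The forecaster expected C4 to carry cationic character and the acetate to carry negative charge. The forecaster reasoned that a secondary ring carbon at C4 would make the step easier than a primary case. It reasoned that the lone pair of the nitrogen on C3 should feed the C3-H3 bond and the developing double bond. The forecaster judged that the inductive pull of that nitrogen should partly offset this benefit. The forecaster assumed that the cyclic transition state would freeze few rotors and that the free energy barrier would stay close to the enthalpy barrier. The forecaster expected a strong stretch of O2-C4 at the saddle point and a moderate stretch of C3-H3.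

The optimised reactant has O2-C4 at 1.45 Å at the start of the path and a C3-H3 distance of 1.10 Å at the reactant end of the path. The saddle point shows 1.43 Å for O7-H3 and 2.14 Å for O2-C4 and 1.26 Å for C3-H3. Now the breaking carbon-oxygen bond. The forecast of 2.15 Å for O2-C4 is 0.01 Å longer than the calculated value. The forecast of 1.30 Å for C3-H3 is 0.04 Å longer than the calculated value. Turning to the products, acetic acid shows O7-H3 measuring 0.98 Å at the product end of the path.

GFN2-xTB yielded the bond orders, of Wiberg's kind. Around H3 the calculation places C3-H3 with a bond order of 0.53 in the transition state beside O7-H3 with a bond order of 0.27. Within the acetate unit it has C1-O7 with a bond order of 1.42 and C1-O2 with a bond order of 1.50. At the ring carbons it has O2-C4 with a bond order of 0.22 and C4-C3 with a bond order of 1.33.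

How high is the step? The origin of both geometries and energies is a neural network potential named OrbMol v2. The potential was fitted to ωB97M-V in def2-TZVPD. A small network taught on similar steps at the potential's target DFT level corrected each electronic energy. Gas-phase free energy (low modes treated after Grimme, at 298 K and 1 atm) is meant, counted from the reactant-side minimum. The calculation assigns the step an activation barrier of 42.8 kcal/mol. The blind forecast of 41.0 kcal/mol for the barrier lies 1.8 kcal/mol under the calculated value. The overall step carries an energy of reaction of -0.5 kcal/mol from the first minimum to the last, the products staying together as one complex. The barrier rests on one starting conformer. The thermal terms were taken from the potential without the correction.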